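Which bonds have to be made and broken when `C[C:2]1(C)[N:3]=[N:6][C:8](c2ccoc2)(c2ccoc2)[S:7]1>>C[C:2](C)=[S+:7][C-:8](c1ccoc1)c1ccoc1.[N:3]#[N:6]` is read from left to right, and what stands on each side?

Two bonds break, C2-N3 and N6-C8, and no pair of atoms that is apart in the reactant is joined in the products.

The step drawn here, read from left to right, is a loss of dinitrogen from a 2,5-dihydro-1,3,4-thiadiazole to a reactive thiocarbonyl ylide, which goes on to a thiirane in the Barton-Kellogg olefination.

The reactant `C[C:2]1(C)[N:3]=[N:6][C:8](c2ccoc2)(c2ccoc2)[S:7]1` is a five-membered ring of two carbons, two nitrogens and one sulfur. C2 carries two methyl groups and is bonded to N3 and S7. N3 and N6 are joined by a double bond, and N6 is bonded to C8. C8 carries two furan rings and is bonded to S7, which closes the ring. Each furan ring has five atoms, one of them oxygen, and is attached through a carbon that has no bond to that oxygen.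

The product side holds two separate molecules. One is `[N:3]#[N:6]`, made of N3 and N6 alone, and N3-N6 is a triple bond there. The other is the open-chain ylide `C[C:2](C)=[S+:7][C-:8](c1ccoc1)c1ccoc1`. In this molecule C2 has three neighbours, the two methyl carbons and S7, and C2-S7 rises to a double bond. S7 bears a formal positive charge and C8 a formal negative charge. C8 has three neighbours as well: S7 and the two furan rings.

A reaction energy is the difference between the separate, relaxed molecules of the two sides; the geometries come from B3LYP-D3(BJ)/def2-SVP and stay the same at both levels; electronic energies in the gas phase are used throughout.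

This step's reaction energy is -1.1 kcal/mol at B3LYP/def2-SVP and 3.5 kcal/mol at B3LYP-D3(BJ)/def2-SVP: a shift of +4.6 kcal/mol; the reaction energy's sign turns between the two levels.

Among the 31 steps counted for this class, the shift has its median at +5.2 kcal/mol; +3.3 kcal/mol to +6.1 kcal/mol holds eight of ten; among those counted, this step lies inside that span.

As to a further step of the class, its reaction energy at B3LYP/def2-SVP plus 5.2 kcal/mol stands for the one at B3LYP-D3(BJ)/def2-SVP, allowing 1.9 kcal/mol (how far the span above reaches from its median); it is the shift's spread that the margin measures: how near either level comes to the true value is another matter.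

Worked on this step, -1.1 kcal/mol plus 5.2 kcal/mol makes 4.1 kcal/mol, against 3.5 kcal/mol at B3LYP-D3(BJ)/def2-SVP; 0.6 kcal/mol apart, inside the margin.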